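An aryl ring on one end of the azide and a methoxymethyl group on the inner carbon of the alkene are what the drawing puts at the reacting atoms: `Clc1ccc([N:8]=[N+:7]=[N-:5])cc1.COC[CH:3]=[CH2:2]>>COC[C@@H:3]1[N:8](c2ccc(Cl)cc2)[N:7]=[N:5][CH2:2]1`. The step drawn here, read from left to right, is a 1,3-dipolar cycloaddition of an azide to an alkene.

The azide `[N-:5]=[N+:7]=[N:8]c1ccc(Cl)cc1` is a chain of three nitrogens, N8, N7 and N5, joined by double bonds as drawn. N8 is the end bonded to the aryl ring, a benzene ring with a chlorine atom para to N8. N7, in the middle, carries the formal positive charge, and N5, at the open end, carries the formal negative charge and bears no other group. The alkene `[CH2:2]=[CH:3]COC` is the methyl ether of allyl alcohol, and its double bond joins C3 and C2. C3 bears one hydrogen and a methylene group that leads to the ether oxygen and on to a methyl group. C2 is a plain methylene end with two hydrogens. The chlorine stands on the ring and the ether oxygen stands one carbon away from C3, so neither is on a reacting atom.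

Two bonds form in this step. N8-C3 forms between the nitrogen that bears the aryl ring and the substituted alkene carbon. N5-C2 forms between the open end of the azide and the methylene end. N8-N7 drops to a single bond, and C3-C2 drops to a single bond. The bond between N7 and N5 is drawn double on both sides of the arrow.

The product `COC[C@H:3]1[CH2:2][N:5]=[N:7][N:8]1c1ccc(Cl)cc1` has a new five-membered ring of N8, N7, N5, C2 and C3. In it N8 bears the aryl ring, C3 bears the methoxymethyl group and one hydrogen, and the formal charges of the azide are gone.

Counted from the separated molecules: electronic energies, gas phase, geometries from B3LYP-D3(BJ)/def2-SVP throughout. At B3LYP/def2-SVP this step's barrier is 20.0 kcal/mol, at B3LYP-D3(BJ)/def2-SVP 10.2 kcal/mol: a move by -9.8 kcal/mol. The 443 steps of its class computed alike show -7.8 kcal/mol in the median for that change, eight of ten between -9.4 kcal/mol and -6.3 kcal/mol: this step lies under the lower end of that span. What to allow for on a next step of this class computed alike: 1.6 kcal/mol around the barrier at B3LYP/def2-SVP with the class's median added, as in eight of ten or more of these steps. For this step the sum did not come within the allowance: 12.2 kcal/mol, 2.0 kcal/mol from its barrier at B3LYP-D3(BJ)/def2-SVP.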